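The bonds that have to be made and broken in this step are read from the labelled reaction `C[C:5](=[CH2:6])[CH-:3][N+:1]#[C:4]c1cccc([N+](=O)[O-])c1>>C[C:5]1=[CH:3][N:1]=[C:4](c2cccc([N+](=O)[O-])c2)[CH2:6]1`. The step drawn here, read from left to right, is a 1,5-electrocyclisation of a C-vinyl nitrile ylide.

On the left side stands one open-chain molecule. Its C3 carries a formal negative charge and one hydrogen, its N1 carries a formal positive charge, and N1 is joined to C4 by a triple bond. From C3 the chain runs on to C5, and C5 is joined to the methylene end C6 by a double bond. On the right side also stands one molecule, a neutral ring of five atoms apart from the charges drawn within its nitro group.

The one new bond is C4-C6, which joins the carbon of the nitrile ylide unit to the methylene end and closes the ring. No atom loses its connection to another atom in this step; the remaining changes in the drawing are changes of bond order. C5-C6 drops to a single bond. C3-C5 rises to a double bond. C4-N1 drops from a triple bond to a double bond. The formal charges on C3 and N1 are absent from the product as drawn.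

At C4, the new bond's aryl end, sits a phenyl ring with a nitro group in the meta position. At C6, the other end of the new bond, sit two hydrogens. At C5 sits a methyl group.

A reaction energy here is the product side's energy less the reactant side's, taken between the reactant and the product, each at its lowest located minimum; the class is one in which one molecule becomes another; a single level serves throughout, B3LYP-D3(BJ)/def2-SVP in the gas phase, for geometries and harmonic frequencies too; 298.15 K, every species an ideal gas at 1 atm. In electronic energy the reaction energy is -45.6 kcal/mol, in free energy -41.4 kcal/mol: this step's correction comes to +4.2 kcal/mol. The correction splits into +1.1 kcal/mol from zero-point energy and thermal enthalpy and +3.1 kcal/mol from the entropy term. Across all classes, over 14,077 computed steps in which one molecule becomes another (none larger than 26 non-hydrogen atoms), the middle one of the corrections is 0.0 kcal/mol; four in five stay between -1.7 kcal/mol and +2.8 kcal/mol; for a step whose class is not counted, that gives: the electronic reaction energy as it stands, margin 2.8 kcal/mol. The 99 steps counted for this class have their median correction at +3.4 kcal/mol, and four in five of the corrections lie between +2.6 kcal/mol and +4.0 kcal/mol; the step told here stands over that range. The class's rule gives a further step's reaction energy in free energy as its electronic reaction energy plus 3.4 kcal/mol, give or take 0.8 kcal/mol, that range's farthest reach from its median; both margins are on the correction between the two kinds of energy, neither on the level's own error. This step by the coarser rule: -45.6 kcal/mol unchanged, against -41.4 kcal/mol from the calculation, a gap of 4.2 kcal/mol, outside that rule's margin of 2.8 kcal/mol. With the class's median instead, -45.6 kcal/mol plus 3.4 kcal/mol makes -42.2 kcal/mol, 0.8 kcal/mol away from the computed -41.4 kcal/mol, inside the class's margin of 0.8 kcal/mol; on this step the class's rule is the closer of the two; a step beyond the end of the class's range that lies nearer the median can still lie inside the class's margin, which is that range's longer side.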